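In `Br[C:3]#[N+:5][O-:6].C/[CH:8]=[N:2]/c1ccccc1>>C[C@@H:8]1[O:6][N:5]=[C:3](Br)[N:2]1c1ccccc1`, the bonds to be made are C3-N2 and O6-C8. As drawn, from left to right, this step is a 1,3-dipolar cycloaddition of a nitrile oxide to an imine. On the left stands the nitrile oxide `[O-:6][N+:5]#[C:3]Br`. Its C3 carries a bromine atom and is triply bonded to N5, which has a formal plus charge, and N5 is singly bonded to O6, which has a formal minus charge. Its partner is the imine `C/[CH:8]=[N:2]/c1ccccc1`, in which C8 carries a methyl group and a hydrogen and is doubly bonded to N2, and N2 carries a phenyl ring. On the right stands `C[C@@H:8]1[O:6][N:5]=[C:3](Br)[N:2]1c1ccccc1`, a five-membered ring that runs O6, N5, C3, N2, C8 and back to O6. The new bond C3-N2 joins the carbon of the nitrile oxide to the imine nitrogen, and the new bond O6-C8 joins its oxygen to the imine carbon. Neither molecule loses an atom: C3-N5 drops to a double bond and N2-C8 drops to a single bond. N5 and O6 carry no formal charge in the product. N2 now has three single bonds, to C3, C8 and the phenyl ring. C8 has become a stereocentre, bearing O6, N2, the methyl group and a hydrogen, and it is drawn as one configuration. Each reaction energy is taken between the separate, relaxed molecules of the two sides; both levels are run on one set of geometries, from B3LYP-D3(BJ)/def2-SVP; the comparison is of electronic energies in the gas phase. The reaction energy of this step is -44.6 kcal/mol at B3LYP-D3(BJ)/def2-SVP, -50.0 kcal/mol at ωB97M-V/def2-TZVP: a shift of -5.4 kcal/mol. Among the 74 steps counted for this class, the same change of level shifts the reaction energy by -4.7 kcal/mol in the median, by -6.1 kcal/mol to -3.9 kcal/mol in eight of ten; this step is among those counted and lies inside that span. With a further step of this class in hand, the class's rule gives its reaction energy at ωB97M-V/def2-TZVP as the one at B3LYP-D3(BJ)/def2-SVP less 4.7 kcal/mol, usually to within 1.4 kcal/mol, as far as that span reaches from the median; the margin tells how well the one level can stand in for the other in this class, not how accurate either is. Applied to this step, the rule turns -44.6 kcal/mol into -49.3 kcal/mol (less 4.7 kcal/mol), against -50.0 kcal/mol at ωB97M-V/def2-TZVP; 0.7 kcal/mol apart, inside the margin.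

How often such an estimate holds was counted on some computed cases of the class; for further cases it may hold less often.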